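Let us put the two structures on the board and be clear about what the forecaster has and lacks. It has the drawings, the list of bonds that change, and the question. It has no geometry of the saddle point and no energy. The reactant is `O=[c:7]1[nH][cH:9][c:5](O)[nH:6]1`, a ring of five atoms in which the carbonyl carbon C7 sits between two ring nitrogens, one of them N6. The product is `[H]/[N:6]=[C:5](\O)[CH:9]1N[C:7]1=O`. We read the change straight off the labels: C7-C9 forms and N6-C7 breaks. C7 stays attached to the other nitrogen, which is itself attached to C9, so a ring of three atoms closes, made of C7, C9 and that nitrogen. N6 and C5, with the hydroxyl group on C5, end up outside the ring. The reacting atoms N6, C5, C9 and C7 make a ring of four atoms at the transition state.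

Now the forecast, in brief. The forecaster reasoned that the flat conjugated ring would give up its delocalization. It thought that the small ring with a carbonyl inside it would be costly to build, and that the opened fragment would be less stabilized. On that footing it expected a steep climb to the product. From there the forecaster inferred that the saddle point should look like the product, that is, a late one. It pictured C7 bridging between its old and its new partner, and it expected the new carbon-carbon contact to be the shorter of the two partial bonds because late character should favour product-like distances. The forecaster reasoned that the barrier would have to exceed the reaction energy and pay for lost conjugation and the small ring at once. It assumed that the hydroxyl group and the carbonyl oxygen would be spectators, unable to help.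

We turn to the geometry that the calculation gives. For reference, the ends of the path show N6-C7 at 1.40 Å at the reactant end of the path and C7-C9 at 1.50 Å at the product end of the path. At the saddle point the calculation gives 2.08 Å for C7-C9 and 2.26 Å for N6-C7 at the transition state.

How far has each bond come? A word on definitions: the charges are IAO charges and the bond orders are of Wiberg's kind, in the IAO basis, at B3LYP-D3(BJ)/def2-SVP. By that count, N6-C7 has made 83% of its change in bond order at the transition state, while C7-C9 has made 25% of its change in bond order. The calculation puts the mean like this: the two forming and breaking bonds have made 54% of their change in bond order on average. As for the course of events, along the path the bonds change in one stage, and along the path N6-C7 changes before C7-C9. The charges go with this departure of N6: the calculation gives -0.32 e on N6 at the reactant end of the path and -0.59 e on N6 at the transition state. On the migrating carbon it gives 0.47 e on C7 at the reactant end of the path and 0.57 e on C7 at the transition state.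

Now we need energies, and the convention comes with them: energies are given in electronic energy at ωB97M-V/def2-TZVP//B3LYP-D3(BJ)/def2-SVP in the gas phase, unless something else is named, and a barrier is counted from the minimum at the reactant end of the path. The calculation gives a reaction energy of 40.7 kcal/mol in electronic energy between the minima at the two ends of the path at ωB97M-V/def2-TZVP//B3LYP-D3(BJ)/def2-SVP in the gas phase. For the climb to the saddle point it gives a barrier of 71.0 kcal/mol in electronic energy above the minimum at the reactant end of the path at ωB97M-V/def2-TZVP//B3LYP-D3(BJ)/def2-SVP in the gas phase.

We go through the items one at a time. On the new bond: the blind forecast of 1.78 Å for C7-C9 at the transition state came out 0.30 Å too short. On the old bond: the forecast of 1.95 Å for N6-C7 came out 0.31 Å too short. On the place of the saddle point along the path: the blind forecast that the transition state would be late does not hold: this is a central transition state. On the height: the blind forecast of 62.0 kcal/mol for the barrier in electronic energy above the minimum at the reactant end of the path at ωB97M-V/def2-TZVP//B3LYP-D3(BJ)/def2-SVP in the gas phase came out 9.0 kcal/mol too low.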